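I begin with the drawing: `C[Si](C)(C)C[N+:5]([CH-:8][CH:4]=[CH2:9])=[CH2:7]>>C[Si](C)(C)C[N:5]1[CH:8]=[CH:4][CH2:9][CH2:7]1`. N5 carries three carbon neighbours. One is the methylene of the trimethylsilylmethyl group. One is C7, a bare methylene end tied to N5 by a double bond. One is C8, which has a single hydrogen and the formal negative charge, while N5 has the formal positive charge. C8 is joined to C4, and C4 is double-bonded to C9, the terminal methylene of the vinyl group.

As drawn, from left to right, this step is a 1,5-electrocyclisation of a C-vinyl azomethine ylide.

Now I list the changes. C7 and C9 are the two chain ends, and C7-C9 forms. That closes a ring of five atoms: N5, C8, C4, C9 and C7. Nothing breaks as drawn. N5-C7 drops to a single bond. C4-C9 drops to a single bond. C8-C4 rises to a double bond. The silicon-bearing group stays on N5, outside the ring.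

That leaves me four questions. How close must the two ends get? How far has each bond moved at the saddle point? What happens to the charge on the two ends? How high is the climb, and where does it finish?

I take the geometry next. The path runs in one stage. The optimised saddle point has a single imaginary frequency of 428i cm-1 and a C7-C9 distance of 2.41 Å at the transition state. In the ring at the far end of the path I find a C7-C9 distance of 1.55 Å at the product end of the path.

Next, the bonds. Bond orders are Wiberg bond orders in the IAO basis and charges are IAO charges, at B3LYP-D3(BJ)/def2-SVP. The new bond shows a C7-C9 bond order of 0.46 at the transition state. C7-C9 stands at 35% of its change in bond order. Around it stand a C8-C4 bond order of 1.52, an N5-C7 bond order of 1.28 and a C4-C9 bond order of 1.43.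

Where on the path am I? This is an early transition state.

Now the two ends. C7 carries a charge of -0.35 e on C7 at the reactant end of the path and a charge of -0.27 e on C7 at the transition state. C9 carries a charge of -0.36 e on C9 at the reactant end of the path and a charge of -0.35 e on C9 at the transition state.

On to the height. What follows is electronic energy at ωB97M-V/def2-TZVP on geometries from B3LYP-D3(BJ)/def2-SVP in the gas phase wherever nothing else is named, with each barrier counted from the minimum at the reactant end of the path. The calculation arrives at a barrier in electronic energy above the minimum at the reactant end of the path at ωB97M-V/def2-TZVP//B3LYP-D3(BJ)/def2-SVP in the gas phase that comes to 11.0 kcal/mol.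

Does a polar continuum alter that climb? Going from the gas phase to the SMD (solvation model based on density) continuum model of acetonitrile at B3LYP-D3(BJ)/def2-SVP, in electronic energy, moves the barrier, counted from the reactant at its lowest located minimum, by 0.3 kcal/mol, which counts as about the same.

Where does the step end? The ring closure finishes with a reaction energy of -38.3 kcal/mol in electronic energy between the minima at the two ends of the path at ωB97M-V/def2-TZVP//B3LYP-D3(BJ)/def2-SVP in the gas phase.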